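The reactant `C[SiH:6](C)[O:5]/[CH:4]=[CH:7]\[CH:1]=[N:8]\C(F)F` has a silicon atom, Si6, bearing two methyl groups and one hydrogen, and that silicon is bonded to O5. O5 stands on C4, which carries a hydrogen and is double-bonded to C7. C7 also carries a hydrogen and is single-bonded to C1, and C1 is double-bonded to N8. N8 bears a difluoromethyl group. So one chain runs O5, C4, C7, C1, N8, with the silicon at one end and the difluoromethyl group at the other.

Which bonds must change? The product is `C[SiH:6](C)[N:8](C(F)F)/[CH:1]=[CH:7]\[CH:4]=[O:5]`. There the silicon stands on N8, which also keeps the difluoromethyl group, and O5 is a carbonyl oxygen on C4. Read side by side, the two structures show the silicon passing from one end of the chain to the other: N8-Si6 forms and O5-Si6 breaks. Along the chain, C1-C7 rises to a double bond and C4-O5 rises to a double bond, while N8-C1 drops to a single bond and C7-C4 drops to a single bond.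

What stays as it is? The two methyl groups and the hydrogen remain on the silicon, and the difluoromethyl group remains on N8. The three carbons C4, C7 and C1 stay linked in the same sequence. Both structures are open chains, and neither bears a formal charge.

How high is the barrier to this silicon shift?

Each number in a solvent rests on single points at the gas-phase geometries, in electronic energy at B3LYP-D3(BJ)/def2-SVP, and is set against the gas phase; the barrier is counted from the minimum at the reactant end of the path; up to 0.5 kcal/mol counts as about the same. The calculation gives the shift a barrier of 6.1 kcal/mol in the gas phase. In acetonitrile the conductor-like model lowers the barrier by 0.4 kcal/mol and SMD lowers it by 0.5 kcal/mol: both count as about the same as in the gas phase. In toluene the conductor-like model lowers the barrier by 0.3 kcal/mol and SMD lowers it by 0.2 kcal/mol: both count as about the same as in the gas phase. Between the two solvents in the conductor-like model the barrier differs by 0.1 kcal/mol, which counts as about the same.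

Charges are IAO charges. The labelled atoms are the silicon Si6, the oxygen O5, the nitrogen N8 and the chain carbons C4, C7 and C1; at them N8-Si6 forms, O5-Si6 breaks, C1-C7 and C4-O5 each rise to a double bond, and N8-C1 and C7-C4 each drop to a single bond. Signs aside, the labelled atoms bear about as much charge at the transition state as at the reactant end of the path. In every 100 steps computed alike whose labelled atoms bear about as much charge, signs aside, at the transition state, acetonitrile in the conductor-like model lowers the barrier in 51, raises it in 16 and leaves it about the same in 33: this step belongs to the 33 with about the same barrier; in SMD acetonitrile leaves this step's barrier about the same.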